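The bonds to be made and broken are read from the step as drawn, `CC[N+:7](=[CH2:9])[C-:5](C#N)[C:8](C1CCCC1)=[O:1]>>CC[N:7]1[CH2:9][O:1][C:8](C2CCCC2)=[C:5]1C#N`. One bond forms, C9-O1, and the drawing has none break. Beside that new bond, N7-C9 drops to a single bond, C8-O1 drops to a single bond, and C5-C8 rises to a double bond. The step drawn here, read from left to right, is a ring closure of an acyl azomethine ylide to a 4-oxazoline.

On the left-hand side, N7 carries a formal positive charge and an ethyl group, and it is doubly bonded to the methylene carbon C9. Its other neighbour, C5, carries a formal negative charge and the cyano group. C5 is also joined to the carbonyl carbon C8, which bears O1 and a cyclopentyl group. The chain C9, N7, C5, C8, O1 is open: its terminal atoms are C9 and O1, and these are the atoms that the new bond joins. On the right-hand side the formal charges are gone, and the product holds a five-membered ring. The ethyl group stays on N7, the cyano group on C5 and the cyclopentyl group on C8. What the drawing cannot tell is how the energy runs between these two structures, and that is a matter for the calculation.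

Here the level is B3LYP-D3(BJ)/def2-SVP in the gas phase, energies are told in electronic energy and a barrier is measured from the minimum at the reactant end of the path, save where something else is named. Charges are IAO charges and bond orders are Wiberg bond orders in the IAO basis.

Along the path, the distance between C9 and O1 is the measure to keep in view, with its bond order beside it. At 26% of the stretch of the path in which the bonds change, the electronic energy at B3LYP-D3(BJ)/def2-SVP in the gas phase is 7.5 kcal/mol above the minimum at the reactant end of the path, with C9-O1 at 2.24 Å (bond order 0.22).

Where does the transition state lie? The transition state comes at 50% of the stretch of the path in which the bonds change. How high is the barrier? The calculation gives a barrier that comes to 8.5 kcal/mol above the minimum at the reactant end of the path, in electronic energy at B3LYP-D3(BJ)/def2-SVP in the gas phase, beside a barrier that comes to 6.6 kcal/mol above the minimum at the reactant end of the path, in electronic energy at ωB97M-V/def2-TZVP//B3LYP-D3(BJ)/def2-SVP in the gas phase. How far has the bond change come at the transition state? Judged by how far the bond change has come at the transition state, 36% (under 40% early, over 60% late), the transition state is early; the per cent of the stretch says where it lies on the way, which is another measure. Along the path the bonds change in one stage.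

Where along the stretch does C9-O1 stand at the middle of its change? C9-O1 has made half of its change by 62% of the stretch of the path in which the bonds change.

C9 and O1 remain the atoms to look at. At 96% of the stretch of the path in which the bonds change, the electronic energy at B3LYP-D3(BJ)/def2-SVP in the gas phase is 0.3 kcal/mol below the minimum at the reactant end of the path, with C9-O1 at 1.54 Å (bond order 0.82). From the point at 96% of that stretch the energy has 2.5 kcal/mol yet to fall to the minimum at the product end of the path. The step has a reaction energy that comes to -2.8 kcal/mol between the minima at the two ends of the path, in electronic energy at B3LYP-D3(BJ)/def2-SVP in the gas phase.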